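`C/[C:3](=[CH:2]/[C:5](C(F)(F)F)=[O:9])[O:8][C:7](=O)c1ccc(Cl)cc1`

Which bonds change in this step, and how does its barrier stand among the steps of its class?

A methyl group sits on C3 and a trifluoromethyl group on C5 in the reaction as drawn, `C/[C:3](=[CH:2]/[C:5](C(F)(F)F)=[O:9])[O:8][C:7](=O)c1ccc(Cl)cc1>>C[C:3](/[CH:2]=[C:5](/C(F)(F)F)[O:9][C:7](=O)c1ccc(Cl)cc1)=[O:8]`. The step drawn here, read from left to right, is a 1,5-shift of an acyl group between the two oxygens of an enol ester of a 1,3-dicarbonyl compound.

In the reactant, C3 also bears O8 and is double-bonded to C2, a carbon that carries one hydrogen and links C3 to C5. C5 is the carbonyl carbon of a trifluoromethyl ketone, with O9 as its carbonyl oxygen. O8 is the ester oxygen: it joins C3 to C7, the carbonyl carbon of a para-chlorobenzoyl group. As drawn, the methyl group and C5 stand on opposite sides of the C2-C3 double bond, so O8 and C5 share a side. No atom carries a formal charge.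

C7 is the atom that changes partners: O9-C7 forms and O8-C7 breaks in the same step. Along the chain between the two oxygens, C3-O8 rises to a double bond, C2-C3 drops to a single bond, C5-C2 rises to a double bond, and O9-C5 drops to a single bond. C7 keeps its own carbonyl oxygen and its para-chlorophenyl ring.

The product is an isomer of the reactant. O8 is now the carbonyl oxygen of a methyl ketone at C3, and C5 now bears O9 as an ester oxygen beside its trifluoromethyl group, with O9 and C3 on the same side of the new C5-C2 double bond.

Both barriers are electronic energies in the gas phase, counted from the reactant at its lowest located minimum, on geometries from B3LYP-D3(BJ)/def2-SVP. -2.5 kcal/mol: by so much this step's barrier moves from M06-2X/def2-TZVP, 20.5 kcal/mol, to ωB97M-V/def2-TZVP, 18.0 kcal/mol. Eight of ten of the 160 steps of its class computed alike show a move between -2.6 kcal/mol and -1.7 kcal/mol, with a median of -2.1 kcal/mol: this step lies inside that span. For a next step of this class computed alike: add the class's median to the barrier at M06-2X/def2-TZVP and allow for 0.5 kcal/mol: so near the sum came to the barrier at ωB97M-V/def2-TZVP in eight of ten or more of these steps. Held against this step: the sum, 18.4 kcal/mol, lies 0.4 kcal/mol from the barrier at ωB97M-V/def2-TZVP, 18.0 kcal/mol: inside the allowance.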